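At the reactant end of the path no bond has started to change, and two separate molecules stand on the left of the arrow. The reaction as drawn is `[CH:5]#[N+:8][CH2-:4].CCOC[C:1]#[CH:6]>>CCOC[C:1]1=[CH:6][CH:5]=[N:8][CH2:4]1`. The step drawn here, read from left to right, is a 1,3-dipolar cycloaddition of a nitrile ylide to an alkyne.

What is the nitrile ylide here? It is `[CH:5]#[N+:8][CH2-:4]`, a chain of three heavy atoms with N8 in the middle. C5 carries one hydrogen and is joined to N8 by a triple bond. N8 carries no hydrogen and bears the formal positive charge. C4 is a methylene end, joined to N8 by a single bond, and it bears the formal negative charge. The two carbons at the ends of this chain are the reacting atoms of the ylide.

What is the alkyne? It is `CCOC[C:1]#[CH:6]`, and its reacting atoms are the two carbons of the triple bond C6-C1. C6 is the open end of the alkyne and carries one hydrogen. C1 carries the substituent: a methylene carbon, then an ether oxygen, then an ethyl group. The oxygen therefore stands two bonds away from C1.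

Which bonds form, and between which atoms? Two bonds form in the same step. C5-C6 forms between the hydrogen-bearing carbon of the ylide and the hydrogen-bearing carbon of the alkyne. C4-C1 forms between the methylene end of the ylide and the substituted carbon of the alkyne. In the drawing no bond breaks.

What do the new bonds make? The product `CCOC[C:1]1=[CH:6][CH:5]=[N:8][CH2:4]1` holds a five-membered ring and bears no formal charge. Going round it, the atoms are C1, C6, C5, N8 and C4, and C4 is bonded back to C1. C6-C1 is drawn triple in the alkyne and double in the product. C5 and N8 are joined by a triple bond on the left of the arrow and by a double bond on the right.

What sits on the ring atoms at the end? C1 keeps the ether side chain, in which no bond forms or breaks. C6 and C5 carry one hydrogen each, C4 carries two, and N8 carries none.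

Counted from the complex of the two partners, the energies are electronic, at B3LYP-D3(BJ)/def2-SVP in the gas phase; how far a bond has come is measured by the share made of its change in Wiberg bond order from end to end of the path. This step's barrier is 9.6 kcal/mol and its reaction energy -89.5 kcal/mol. The saddle point in numbers: C5-C6 2.41 Å (bond order 0.23) and C4-C1 2.51 Å (bond order 0.20).

There the two forming bonds have come 20% of their way on the mean; in its class, 207 steps computed alike, the median is 19% and eight of ten lie between 16% and 20%: this step lies at the upper edge of that span, within a point of its end. Up to a reaction energy of -86.8 kcal/mol, their median, these steps make up the more downhill half, with saddle points at a median of 18%; the other half at 19%: within a point of each other: in this class the two halves do not part; this step is of the more downhill half. Over 167 classes computed alike the classes' saddle points lie at a median of 26% in the most downhill third of the classes, by their median reaction energies (-107.9 kcal/mol to -35.0 kcal/mol), of 39% in the middle third and of 51% in the third at the uphill end (-7.8 kcal/mol to +38.4 kcal/mol); this step's class, at -86.8 kcal/mol, stands in the first third; for related steps textbooks know this direction, the more downhill the earlier the saddle point, as the Hammond postulate. In this step's class the bonds have come within 3 points of the class's median in eight of ten or more of the steps: so much to allow for on a next step of the class.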